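The bonds to be made and broken can be read off `C[C:9](C)(c1cccc(C#N)c1)[C:7](=[O:6])[N-:8][Br:2]>>C[C:9](C)(c1cccc(C#N)c1)[N:8]=[C:7]=[O:6].[Br-:2]`: C9-N8 forms, C9-C7 breaks and N8-Br2 breaks. The step drawn here, read from left to right, is a Hofmann rearrangement of an N-haloamide anion to an isocyanate and a halide ion. On the left, C9 carries two methyl groups and a benzene ring with a cyano group, and it is joined to the carbonyl carbon C7; N8 bears the formal negative charge and Br2. On the right, C9 stands on N8, C7-N8 rises to a double bond, and Br2 has gone off as a bromide ion. The bromide ion there bears the negative charge, and the organic species is neutral. The methyl groups, the ring and its cyano group stay on C9 on both sides, and O6 stays on C7.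

So C9 has to pass from C7 to N8, and N8 has to give up Br2. Where on the path does the transition state lie? 31% of the stretch of the path in which the bonds change lies before the transition state. The path runs in one stage.

The bond orders are of Wiberg's kind, in the IAO basis. Is the transition state early or late? Early or late is judged here by the bond orders: on average the three forming and breaking bonds have come 42% of their way at the transition state (early under 40%, late over 60%), which makes it central; the place on the way, in per cent of the stretch, is a second measure.

For the energies that now come in, the level is B3LYP-D3(BJ)/ma-def2-SVP (with p functions on hydrogen) in a conductor-like polarizable continuum model of water, the energies are given in electronic energy and a barrier is counted from the minimum at the reactant end of the path, unless something else is named; the geometries were optimised in that medium too. How high does the transition state stand, and how long are C9-N8, C9-C7 and N8-Br2 at that point? Once 31% of the stretch of the path in which the bonds change lies behind, the electronic energy at B3LYP-D3(BJ)/ma-def2-SVP (with p functions on hydrogen) in a conductor-like polarizable continuum model of water has come to 14.8 kcal/mol above the minimum at the reactant end of the path; C9-N8 measures 2.27 Å (bond order 0.19), C9-C7 measures 1.88 Å (0.46), N8-Br2 measures 2.49 Å (0.36). The computed climb to the transition state is a barrier that comes to 14.8 kcal/mol in electronic energy above the minimum at the reactant end of the path at B3LYP-D3(BJ)/ma-def2-SVP (with p functions on hydrogen) in a conductor-like polarizable continuum model of water. Beside it stands a barrier that comes to 21.0 kcal/mol in electronic energy above the minimum at the reactant end of the path at ωB97M-V/def2-TZVP//B3LYP-D3(BJ)/ma-def2-SVP (with p functions on hydrogen) in a conductor-like polarizable continuum model of water.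

Which bonds have come further by the transition state, set against the new bond C9-N8? At the transition state, C9-C7 is further along than C9-N8, and at the transition state, N8-Br2 is further along than C9-N8.

Do the bonds change together or one after the other? Along the path C9-N8 lags behind C9-C7, and along the path C9-N8 lags behind N8-Br2.

At which point of the stretch is each bond half changed? N8-Br2 is half changed at 28% of the stretch of the path in which the bonds change, C9-C7 is half changed at 32% of that stretch, and C9-N8 is half changed at 61% of that stretch.

What has become of C9-N8, C9-C7 and N8-Br2 towards the close of the stretch in which the bonds change? Once 98% of the stretch of the path in which the bonds change lies behind, the electronic energy at B3LYP-D3(BJ)/ma-def2-SVP (with p functions on hydrogen) in a conductor-like polarizable continuum model of water has come to 27.5 kcal/mol below the minimum at the reactant end of the path; C9-N8 measures 1.53 Å (bond order 0.84), C9-C7 measures 2.24 Å (0.04), N8-Br2 measures 3.23 Å (0.01).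

At 98% of that stretch the path is not yet at its end: the energy there lies 18.8 kcal/mol above the minimum at the product end of the path. The step has a reaction energy that comes to -46.3 kcal/mol in electronic energy between the minima at the two ends of the path at B3LYP-D3(BJ)/ma-def2-SVP (with p functions on hydrogen) in a conductor-like polarizable continuum model of water.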